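`CC(C)(c1ccco1)[C:8]#[CH:1].C[BH:9]C>>CC(C)(c1ccco1)/[CH:8]=[CH:1]/[B:9](C)C`

`CC(C)(C(F)(F)F)[C:8]#[CH:1].C[BH:9]C>>CC(C)(C(F)(F)F)/[CH:8]=[CH:1]/[B:9](C)C`

One class holds both reactions shown: taken from left to right as drawn, either one is a hydroboration of an alkyne by a free monomeric borane, boron and hydrogen adding to one side over four centres.

The single change between the two reactions is one group: the 2-furyl member bears a furan ring, joined through its carbon next to the ring oxygen, where the trifluoromethyl member bears a carbon with three fluorine atoms. On the left-hand side of each reaction stand two molecules: a terminal alkyne, with C1 as its hydrogen-bearing end and C8 as its inner carbon, and dimethylborane, in which B9 holds two methyl groups and H9. On the right-hand side stands one molecule, an alkenylborane. For both members the right-hand side has two bonds that the left-hand side lacks, C1-B9 and C8-H9, and B9-H9 is gone. C1-C8, a triple bond on the left-hand side, is a double bond on the right-hand side. C1 thereby carries the boron with its two methyl groups, and C8 carries the former H9. The changed group stands on the carbon that holds two methyl groups of its own, and on both sides that carbon is bonded to C8: the group sits one atom removed from C8.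

Right-hand side less left-hand side, taken between the separate, relaxed molecules of the two sides: that is either member's reaction energy; the four numbers rest on the structures optimised at B3LYP-D3(BJ)/def2-SVP; lower means further towards the negative; at 1.0 kcal/mol or less apart, two reaction energies are too close to call; gas phase and electronic energy are common to the four reaction energies.

For the reaction energy at B3LYP/def2-SVP the calculation returns -49.1 kcal/mol for the 2-furyl member and -50.4 kcal/mol for the trifluoromethyl member; the difference comes to 1.3 kcal/mol, and the lower value belongs to the trifluoromethyl member.

The 2-furyl member's reaction energy at B3LYP-D3(BJ)/def2-SVP amounts to -54.9 kcal/mol, the trifluoromethyl member's to -55.7 kcal/mol; with a difference of 0.8 kcal/mol no lower member is named.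

Run the trifluoromethyl member's reaction forwards and the 2-furyl member's backwards, on paper: the energy of that exchange is the trifluoromethyl member's reaction energy less the 2-furyl member's.

Between B3LYP/def2-SVP and B3LYP-D3(BJ)/def2-SVP the shifts in reaction energy are -5.8 kcal/mol for the 2-furyl member, -5.3 kcal/mol for the trifluoromethyl member: the difference goes from -1.3 kcal/mol to -0.8 kcal/mol, a change of 0.5 kcal/mol.

In this class, where 75 pairs of 50 reactions are counted, by size, reaction energies shift by 5.4 kcal/mol in the median and differences change by 0.4 kcal/mol; eight in ten differences change by no more than 1.4 kcal/mol; of 52 pairs with a lower member at B3LYP/def2-SVP, that member is still the lower at B3LYP-D3(BJ)/def2-SVP in 43, the other one in 2, and the call is too close in 7; this pair is part of that count.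

On a further pair from this class, take the difference at B3LYP-D3(BJ)/def2-SVP to be its value at B3LYP/def2-SVP: within 1.4 kcal/mol of that value eight times out of ten; in 43 of the 52 ranked pairs the lower member stays the same; single reaction energies are shifted at least twice as much, 5.4 kcal/mol against 0.4 kcal/mol in the median; agreement between the two settings is counted; the accuracy of either level is a separate matter.

Carried over unchanged, this pair's difference would be off by 0.5 kcal/mol, within the 1.4 kcal/mol allowed; at B3LYP/def2-SVP the lower reaction energy belongs to the trifluoromethyl member; at B3LYP-D3(BJ)/def2-SVP the call is too close.

How often such an estimate holds was counted on some computed cases of the class; for further cases it may hold less often.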